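`CC(C)/[CH:7]=[S+:6]/[O-:4].Fc1cc(F)cc([C:9]#[CH:5])c1>>CC(C)[C@H:7]1[S:6][O:4][CH:5]=[C:9]1c1cc(F)cc(F)c1`

`CC(C)/[CH:7]=[S+:6]/[O-:4].C[Si](C)(C)[C:9]#[CH:5]>>CC(C)[C@H:7]1[S:6][O:4][CH:5]=[C:9]1[Si](C)(C)C`

The pair shown is made of two reactions of a single class: from left to right as drawn, a 1,3-dipolar cycloaddition of a sulfine (a thiocarbonyl oxide) to an alkyne each time.

The single change between the two: the group on C9, a 3,5-difluorophenyl ring in the 3,5-difluorophenyl member and a trimethylsilyl group in the trimethylsilyl member. Note for later: the trimethylsilyl member joins its group to C9 through silicon, the 3,5-difluorophenyl member through a ring carbon. Left-hand side, both members: two separate molecules. One is the same sulfine each time, with C7 doubly bonded to S6, O4 on S6, a formal plus on S6 and a formal minus on O4; C7 also carries an isopropyl group. The other is a terminal alkyne, with C9 triply bonded to C5 and one hydrogen on C5. Right-hand side, both members: one molecule, a five-membered ring running C7, S6, O4, C5, C9, with no formal charges. Two bonds form, the same pair in both members: C7-C9 and O4-C5. C7-S6 drops to a single bond. C9-C5 is triple on the left-hand side and double on the right-hand side. C7 is drawn as a stereocentre on the right-hand side. The changed group stands directly on C9 on both sides, so it sits on an atom whose bonds change; on the right-hand side, C9 is a ring atom.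

Reaction energies are ranked with their signs, the more negative being the lower, and not ranked at 1.0 kcal/mol or less apart; what is compared throughout is the electronic reaction energy in the gas phase; either member's reaction energy is a difference between the separate, relaxed molecules of the two sides: right-hand side less left-hand side; at neither level is a structure relaxed again: reactants and products stand as optimised at B3LYP-D3(BJ)/def2-SVP.

The 3,5-difluorophenyl member's reaction energy at B3LYP-D3(BJ)/def2-SVP amounts to -66.9 kcal/mol, the trimethylsilyl member's to -62.8 kcal/mol; the difference comes to 4.1 kcal/mol, and the lower value belongs to the 3,5-difluorophenyl member.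

The 3,5-difluorophenyl member has a reaction energy of -53.4 kcal/mol at ωB97M-V/def2-TZVP, the trimethylsilyl member one of -48.3 kcal/mol: the 3,5-difluorophenyl member is lower in reaction energy by 5.1 kcal/mol.

The difference, the trimethylsilyl member's reaction energy less the 3,5-difluorophenyl member's, is itself a reaction energy: that of a formal exchange, the trimethylsilyl member's reaction run forwards and the 3,5-difluorophenyl member's run backwards.

The 3,5-difluorophenyl member's reaction energy shifts by +13.5 kcal/mol between B3LYP-D3(BJ)/def2-SVP and ωB97M-V/def2-TZVP; the trimethylsilyl member's shifts by +14.5 kcal/mol; the difference reads +4.1 kcal/mol at B3LYP-D3(BJ)/def2-SVP and +5.1 kcal/mol at ωB97M-V/def2-TZVP and so changes by 1.0 kcal/mol.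

In this class, where 566 pairs of 461 reactions are counted, a pair's difference changes by a median of 0.6 kcal/mol, against 11.6 kcal/mol for a reaction energy alone, both as sizes; in eight pairs out of ten the change is 1.8 kcal/mol or less; 435 pairs can be ranked at B3LYP-D3(BJ)/def2-SVP, and at ωB97M-V/def2-TZVP the ranking is unchanged in 374, reversed in none and lost, as too close, in 61; this pair was itself counted.

For a pair of the class that was not counted, the difference at ωB97M-V/def2-TZVP can be put equal to the one at B3LYP-D3(BJ)/def2-SVP, a rule that is off by 1.8 kcal/mol or less eight times out of ten; the lower member stays the lower in 374 of 435 pairs that can be ranked; single reaction energies are shifted at least twice as much, 11.6 kcal/mol against 0.6 kcal/mol in the median; agreement between the two settings is counted; the accuracy of either level is a separate matter.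

This pair: a change of 1.0 kcal/mol in the difference, within the 1.8 kcal/mol that covers eight pairs in ten; the ranking is the same both times: the 3,5-difluorophenyl member lies lower at B3LYP-D3(BJ)/def2-SVP and at ωB97M-V/def2-TZVP.

How often such an estimate holds was counted on some computed cases of the class; for further cases it may hold less often.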